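`C[C@@:4]1(C(=O)C(F)(F)F)[CH2:3][C:8](=O)[O:6]1`

The bonds that have to change here are C3-C4, O6-C8, C3-C8 and C4-O6, in `C[C@@:4]1(C(=O)C(F)(F)F)[CH2:3][C:8](=O)[O:6]1>>C[C:4](C(=O)C(F)(F)F)=[O:6].O=[C:8]=[CH2:3]`. As drawn, from left to right, this step is a [2+2] cycloreversion of a beta-lactone to a ketene and a carbonyl compound.

The reactant `C[C@@:4]1(C(=O)C(F)(F)F)[CH2:3][C:8](=O)[O:6]1` holds a four-membered ring of C4, C3, C8 and O6. C8 is the lactone carbonyl carbon: it is bonded to the ring oxygen O6 and the methylene carbon C3, and it carries an exocyclic carbonyl oxygen. C3 is a methylene carbon between C8 and C4, with two hydrogens on it. C4 is the quaternary ring carbon and a stereocentre as drawn. Besides C3 and O6 it bears a methyl group and a trifluoroacetyl group, which is a ketone carbonyl with a trifluoromethyl group on it.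

C3-C4 breaks and O6-C8 breaks. These are opposite edges of the ring, so the ring comes apart into two fragments of two ring atoms each: C3 with C8, and C4 with O6. C3-C8 rises to a double bond, and C4-O6 rises to a double bond. No hydrogen changes its atom.

One molecule goes in and two come out. One product is the ketene `[CH2:3]=[C:8]=O`, in which C8 bears its carbonyl oxygen and a double bond to C3. The other is the diketone `C[C:4](=[O:6])C(=O)C(F)(F)F`, in which C4 is a new carbonyl carbon, double-bonded to O6 and bearing the methyl group and the trifluoroacetyl group, so that two carbonyl groups stand side by side.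

On geometries from B3LYP-D3(BJ)/def2-SVP throughout: electronic energies in the gas phase, with barriers from the reactant at its lowest located minimum. -2.6 kcal/mol: by so much this step's barrier moves from B3LYP-D3(BJ)/def2-SVP, 52.2 kcal/mol, to B3LYP-D3(BJ)/def2-TZVP, 49.6 kcal/mol. Of its class 161 steps are computed alike: for them that move has a median of -2.7 kcal/mol, and eight of ten lie between -3.6 kcal/mol and -2.3 kcal/mol: this step lies inside that span. What to allow for on a next step of this class computed alike: 0.9 kcal/mol around the barrier at B3LYP-D3(BJ)/def2-SVP with the class's median added, as in eight of ten or more of these steps. On this step itself 52.2 kcal/mol with the median added gives 49.5 kcal/mol, 0.1 kcal/mol from the 49.6 kcal/mol at B3LYP-D3(BJ)/def2-TZVP: within that allowance. With the geometries unchanged, a better level, ωB97M-V/def2-TZVP, gives this step a barrier of 57.8 kcal/mol.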